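What sits on the reacting atoms, as drawn? In `Clc1ccc([C:3]#[N+:2][S-:8])cc1` the carbon C3 carries the chlorophenyl ring and is joined to N2, which bears a formal positive charge. N2 is joined in turn to the terminal S8, which bears a formal negative charge and has no other neighbour. In `C[Se][CH:6]=[CH2:7]` the alkene carbon C6 carries the methylselanyl group, and C7 is the bare methylene end. The two ends of the first molecule can meet the two alkene carbons in two ways.

On the substituted carbon at sulfur path, `Clc1ccc([C:3]#[N+:2][S-:8])cc1.C[Se][CH:6]=[CH2:7]>>C[Se][C@H:6]1[S:8][N:2]=[C:3](c2ccc(Cl)cc2)[CH2:7]1`, C3-C7 forms and S8-C6 forms. On the substituted carbon at carbon path, `Clc1ccc([C:3]#[N+:2][S-:8])cc1.C[Se][CH:6]=[CH2:7]>>C[Se][C@@H:6]1[C:3](c2ccc(Cl)cc2)=[N:2][S:8][CH2:7]1`, C3-C6 forms and S8-C7 forms. On either path C6-C7 drops to a single bond and N2-C3 drops from a triple to a double bond. Each product is a five-membered ring as drawn, with sulfur bonded to nitrogen, and the two differ in where the methylselanyl group stands.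

Which pairing should one bet on from the drawing alone? One would expect the methylselanyl group on C6 to raise the occupied pi level of the alkene and to put the larger orbital coefficient on C7. The forecaster reasoned that the empty orbital of the chlorophenyl reactant should be concentrated on C3. The forecaster argued that the best overlap would then pair C7 with C3 and C6 with S8. The substituent on C6 would have to approach the ring-bearing C3 on the other pairing, and it should sit more easily beside the bare sulfur. Bond formation at sulfur was thought to be the softer interaction, one that should suit the selenium-bearing carbon. The forecaster expected that the substituted carbon at sulfur path would have the lower barrier.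

What follows is electronic energy at ωB97M-V/def2-TZVP on geometries from B3LYP-D3(BJ)/def2-SVP in the gas phase wherever nothing else is named, with each barrier counted from the separated molecules. The blind forecast that the substituted carbon at sulfur path would have the lower barrier does not hold: the barrier in electronic energy above the separated molecules at ωB97M-V/def2-TZVP//B3LYP-D3(BJ)/def2-SVP in the gas phase on the substituted carbon at sulfur path, 8.9 kcal/mol, and that on the substituted carbon at carbon path, 8.9 kcal/mol, are about the same.

Are the two saddle points alike, then, or do two different structures merely share a height? The optimised structure has 2.21 Å for C3-C7 and 2.95 Å for S8-C6 at the transition state of the substituted carbon at sulfur path. Its counterpart shows 2.28 Å for C3-C6 and 2.66 Å for S8-C7 at the transition state of the substituted carbon at carbon path.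

How far along are these bonds? Any answer needs its terms, and for progress and charge the charges are IAO charges and the bond orders are of Wiberg's kind, in the IAO basis, at B3LYP-D3(BJ)/def2-SVP. On the position of the saddle points, the transition state is early in both paths. Within the second structure, at the transition state of the substituted carbon at carbon path, S8-C7 and C3-C6 are about equally far along.

What remains of the gap itself? Measured directly, the barrier in electronic energy above the separated molecules at ωB97M-V/def2-TZVP//B3LYP-D3(BJ)/def2-SVP in the gas phase of the substituted carbon at carbon path and that of the substituted carbon at sulfur path lie 0.0 kcal/mol apart, which counts as about the same. Can anything be named from that? In the calculation, the substituted carbon at sulfur path and the substituted carbon at carbon path lie too close to name a winner.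

Where do the two saddle points part, if anywhere? The sulfur end is the place to check, and the charge on S8 at the transition state of the substituted carbon at sulfur path, -0.02 e, is more negative than that at the transition state of the substituted carbon at carbon path, 0.05 e. The carbon end gets the same check: the charge on C3 at the transition state of the substituted carbon at sulfur path, 0.11 e, and that at the transition state of the substituted carbon at carbon path, 0.11 e, are about the same. What of the alkene carbons? The optimised structure carries -0.32 e on C7 at the transition state of the substituted carbon at sulfur path and -0.26 e on C6. Its counterpart carries -0.30 e on C6 at the transition state of the substituted carbon at carbon path and -0.26 e on C7.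

Do the finished rings separate the paths? The reaction energy in electronic energy between the separate, relaxed molecules of the two sides at ωB97M-V/def2-TZVP//B3LYP-D3(BJ)/def2-SVP in the gas phase on the substituted carbon at sulfur path, -53.8 kcal/mol, and that on the substituted carbon at carbon path, -53.7 kcal/mol, are about the same.

One last question: do the barriers stay together on the geometry's own footing? The barrier in electronic energy above the separated molecules at B3LYP-D3(BJ)/def2-SVP in the gas phase on the substituted carbon at sulfur path, 3.2 kcal/mol, is lower than that on the substituted carbon at carbon path, 4.3 kcal/mol.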